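`N[CH:2]([C-:6]=[NH2+:9])[C:7](=O)O`

Two groups and one hydrogen sit on C2 in `N[CH:2]([C-:6]=[NH2+:9])[C:7](=O)O>>N/[CH:2]=[C:6](/[C:7](=O)O)[NH2:9]`: an amino group and, through C7, the carboxylic acid group.

A class here gathers steps in which the same bonds change; in this step a carbon-carbon bond forms, a carbon-carbon bond breaks, a carbon-carbon single bond becomes a double bond and a carbon-nitrogen double bond becomes a single bond; its fellow members are steps that start from one molecule, from a public data set, recomputed here. Of a structure only the changing bonds, and which of them have an atom in common, decide on membership; 9 non-hydrogen atoms is the largest member's size.

What stands at the other end of C2-C6? In the reactant, C6 carries no hydrogen and bears a formal negative charge. It is joined to C2 by a single bond and to N9 by a double bond. N9 carries two hydrogens and a formal positive charge, and these two charges leave the molecule neutral overall.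

Which bonds change, and between which atoms? C7 exchanges one neighbour for another: C7-C2 breaks and C7-C6 forms. C2-C6 rises to a double bond, and N9-C6 drops to a single bond. At the saddle point, three of the four labelled atoms form a ring, and the other labelled atom lies outside it.

What is new in the product? C2, bearing the amino group and one hydrogen, is now doubly bonded to C6. C6 now bears the carboxylic acid group through C7, and N9 is a neutral amino group. Neither C6 nor N9 has a formal charge.

In this class one molecule passes through the saddle point; level, geometries and harmonic frequencies: B3LYP-D3(BJ)/def2-SVP; an ideal gas, 298.15 K, 1 atm; barriers count from the minimum at the reactant end of the path. Zero-point energy, thermal enthalpy and entropy all change on the way up; the first two changes, and minus the temperature times the third, make the electronic barrier a free energy of activation. In electronic energy the barrier is 22.0 kcal/mol, in free energy 20.9 kcal/mol: this step's correction comes to -1.1 kcal/mol. 114 steps of the class are counted: their median correction is -1.3 kcal/mol, and four of five run from -2.2 kcal/mol to -0.5 kcal/mol; this step's correction lies inside that range. The rule to carry over: electronic barrier less 1.3 kcal/mol gives the barrier in free energy, within 0.9 kcal/mol for at least four in five counted steps. 22.0 kcal/mol less 1.3 kcal/mol leaves 20.7 kcal/mol; computed: 20.9 kcal/mol; the gap, 0.2 kcal/mol, lies inside the margin.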